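Start at the reactant end of the path, where every bond still stands as on the left of this reaction: `[F:5][C:2][F:8].CC(C)(c1c(F)c(F)c(F)c(F)c1F)[C:7]#[CH:3]>>CC(C)(c1c(F)c(F)c(F)c(F)c1F)[C:7]1=[CH:3][C@:2]1([F:5])[F:8]`. The step drawn here, read from left to right, is an addition of a singlet carbene to an alkyne (a cyclopropene forms).

Note to self: go through the left side one molecule at a time. The carbene is `[F:5][C:2][F:8]`, a single carbon, C2, carrying two fluorines, F5 and F8, and nothing else. C2 has two bonds and no hydrogen. The other molecule is `[CH:3]#[C:7]C(C)(C)c1c(F)c(F)c(F)c(F)c1F`, a terminal alkyne. Its triple bond runs between C3 and C7. C3 is the terminal carbon and carries the one alkyne hydrogen. C7 is the internal carbon, and its remaining bond goes to a quaternary carbon. That quaternary carbon bears two methyl groups and a pentafluorophenyl ring, so five fluorines sit on the benzene ring and every ring position is substituted.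

So the three reacting atoms carry this, as drawn: two fluorines on C2, a hydrogen on C3, and on C7 the carbon with the two methyl groups and the pentafluorophenyl ring. The two ends of the alkyne bear unlike things.

Now the right side: `CC(C)([C:7]1=[CH:3][C:2]1([F:5])[F:8])c1c(F)c(F)c(F)c(F)c1F`. The product holds a three-membered ring. Reading the labels, C2-C3 is a new bond and C2-C7 is a new bond, so C2 ends up joined to both alkyne carbons. These are the two bonds that form, and no bond breaks as drawn. C3-C7 drops to a double bond and sits in the ring. F5-C2 and C2-F8 are drawn as single bonds on both sides of the arrow. C2 now has four bonds: to C3, C7, F5 and F8. C3 keeps its hydrogen. C7 keeps its bond to the quaternary carbon, which stands outside the ring with its two methyl groups and its pentafluorophenyl ring unchanged.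

That leaves the question for the path: how far have C2-C3 and C2-C7 come at the saddle point, and where does that place this step among its like?

How far a bond has come means the share that it has made of its change in Wiberg bond order between the path's two ends; energies are electronic, at B3LYP-D3(BJ)/def2-SVP, in the gas phase, counted from the complex of the two partners. The step has a barrier of 8.6 kcal/mol and a reaction energy of -53.1 kcal/mol. At the saddle point C2-C3 measures 2.53 Å (bond order 0.35) and C2-C7 measures 1.95 Å (bond order 0.41). 36%: so far, on the mean, the two forming bonds have come at the saddle point; over 45 steps of the class, computed alike, the median is 26%, and the middle eight tenths run from 18% to 31%: this step lies over the upper end of that span. Halved at the median of their reaction energies, -66.8 kcal/mol, these steps show a median of 26% at the saddle points of the more downhill half and of 24% in the other half: 2 points apart, the more downhill half the further along, but step by step the tie runs the other way (a correlation of +0.56 between reaction energy and progress): in this class the two halves do not part clearly; this step is of the less downhill half. Three classes, computed alike and ordered by their median reaction energies, each with that median and, behind it, the median of how far the bonds have come at its saddle points: this step's class, 45 steps: -66.8 kcal/mol, 26%; a Claisen-type [3,3]-sigmatropic rearrangement of an allyl vinyl or allyl aryl ether, sulfide or amine, 2,117 steps: -16.3 kcal/mol, 44%; a loss of carbon monoxide from a furan-2,3-dione to an alpha-oxoketene, 158 steps: +18.8 kcal/mol, 69%. On a next step of this step's class allow for 8 points to either side of the class's median: eight of ten or more of its steps lie within that.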